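Which bonds change when this ring gives off carbon monoxide, and what margin do I keep on a further step of its class?

Let us begin with the groups around the reacting atoms in `CC(C)C[C:2]1=[C:3](C)[N:9](C)[C:4](=[O:5])[C:1]1=O>>CC(C)C[C:2](/[C:3](C)=[N:9]/C)=[C:1]=O.[C-:4]#[O+:5]`. N9 bears a methyl group, and its neighbour C3 bears another methyl group. C2, bonded to C3, carries an isobutyl group. C1 carries a carbonyl oxygen, and O5 is the carbonyl oxygen on C4.

As drawn, from left to right, this step is a loss of carbon monoxide from a pyrrole-2,3-dione to an imidoylketene.

The reactant `C[C:3]1=[C:2](CC(C)C)[C:1](=O)[C:4](=[O:5])[N:9]1C` is a five-membered ring with one nitrogen atom. Two bonds break, N9-C4 and C4-C1, and C4 and O5 leave as carbon monoxide, `[C-:4]#[O+:5]`, drawn with a triple bond and with a formal minus charge on C4 and a formal plus charge on O5. No pair of unbonded atoms becomes bonded. The other product, `C/[N:9]=[C:3](\C)[C:2](=[C:1]=O)CC(C)C`, is an open chain. In it N9-C3 rises to a double bond, C1-C2 rises to a double bond, and C2-C3 drops to a single bond. C1 then has a double bond on each side, one to C2 and one to its oxygen.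

Electronic energies in the gas phase are used throughout; only the level of the energy changes: the geometries are those of B3LYP-D3(BJ)/def2-SVP; each reaction energy is taken between the separate, relaxed molecules of the two sides. This step's reaction energy is 41.0 kcal/mol at B3LYP/def2-SVP and 44.1 kcal/mol at B3LYP-D3(BJ)/def2-SVP; the shift is +3.1 kcal/mol. Over 226 counted steps of this class, the shift has its median at +3.9 kcal/mol; +3.4 kcal/mol to +4.2 kcal/mol holds eight of ten; this step, one of those counted, lies under that span. As to a further step of the class, its reaction energy at B3LYP/def2-SVP plus 3.9 kcal/mol stands for the one at B3LYP-D3(BJ)/def2-SVP, with a margin of 0.5 kcal/mol, as far as that span reaches from the median; it is the shift's spread that the margin measures: how near either level comes to the true value is another matter. This step by the rule: 41.0 kcal/mol plus 3.9 kcal/mol comes to 44.9 kcal/mol; the calculation at B3LYP-D3(BJ)/def2-SVP has 44.1 kcal/mol, a gap of 0.8 kcal/mol, outside the margin. On the same geometries the more reliable ωB97M-V/def2-TZVP gives this step a reaction energy of +34.4 kcal/mol.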